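What exactly is "the barrier" of this step, when one saddle point can be quoted as several numbers?

Let us begin with the drawing, which is `Fc1ccccc1[C@:5]12O[C@H:6]([CH:1]=[CH:3]1)[C:9](C(F)(F)F)=[C:2]2C(F)(F)F>>Fc1ccccc1-[c:5]1o[cH:6][cH:1][cH:3]1.FC(F)(F)[C:9]#[C:2]C(F)(F)F`. C5 carries the fluorophenyl group and is bonded to the bridging oxygen, to C3 and to C2. C6 carries a hydrogen and is bonded to the same oxygen, to C1 and to C9. C9 and C2 are joined by a double bond, and each bears a trifluoromethyl group. C1 and C3 are joined by the other double bond. As drawn, two bonds break, C5-C2 and C6-C9. C9 and C2 leave as the alkyne with both trifluoromethyl groups, and the oxygen stays in the furan ring with the fluorophenyl group on C5.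

As drawn, from left to right, this step is a retro-Diels-Alder loss of an alkyne from a 7-oxanorbornadiene to a furan.

How high is the climb from the reactant to the saddle point? And how far does that number move with the kind of energy, the level of theory and the medium?

We need a reference first. Barriers are counted from the reactant at its lowest located minimum; unless something else is named they are given in electronic energy, in the gas phase, at ωB97M-V/def2-TZVP//B3LYP-D3(BJ)/def2-SVP. On that footing, the calculation finds a barrier of 35.2 kcal/mol in electronic energy above the reactant at its lowest located minimum at ωB97M-V/def2-TZVP//B3LYP-D3(BJ)/def2-SVP in the gas phase.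

Now we go through the kinds of energy. Zero-point energy is the vibrational energy that a molecule keeps even in its lowest state, and a bare electronic energy leaves it out. Once it is included, the step has a barrier of 33.2 kcal/mol in electronic energy with zero-point energy above the reactant at its lowest located minimum at ωB97M-V/def2-TZVP//B3LYP-D3(BJ)/def2-SVP in the gas phase. As an enthalpy, the climb comes to a barrier of 33.7 kcal/mol in enthalpy above the reactant at its lowest located minimum at ωB97M-V/def2-TZVP//B3LYP-D3(BJ)/def2-SVP in the gas phase. Free energy comes next, with a barrier of 32.5 kcal/mol in free energy (harmonic, 1 atm) above the reactant at its lowest located minimum at ωB97M-V/def2-TZVP//B3LYP-D3(BJ)/def2-SVP in the gas phase. A separate treatment of the low modes leaves the step with a barrier of 32.7 kcal/mol in free energy (low modes after Grimme, 1 atm) above the reactant at its lowest located minimum at ωB97M-V/def2-TZVP//B3LYP-D3(BJ)/def2-SVP in the gas phase. Changing the standard state gives a barrier of 32.5 kcal/mol in free energy (harmonic, 1 M) above the reactant at its lowest located minimum at ωB97M-V/def2-TZVP//B3LYP-D3(BJ)/def2-SVP in the gas phase and a barrier of 32.7 kcal/mol in free energy (low modes after Grimme, 1 M) above the reactant at its lowest located minimum at ωB97M-V/def2-TZVP//B3LYP-D3(BJ)/def2-SVP in the gas phase.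

What happens if the geometries stay and only the level of theory changes? With the saddle point and the minima on both sides kept as optimised at B3LYP-D3(BJ)/def2-SVP, the barrier in electronic energy above the reactant at its lowest located minimum in the gas phase comes to 28.1 kcal/mol at B3LYP-D3(BJ)/def2-SVP, 25.7 kcal/mol at B3LYP-D3(BJ)/def2-TZVP, 33.8 kcal/mol at PBE0-D3(BJ)/def2-SVP and 35.2 kcal/mol at ωB97M-V/def2-TZVP. Against the geometry's own level, in electronic energy in the gas phase, the change from B3LYP-D3(BJ)/def2-SVP to B3LYP-D3(BJ)/def2-TZVP//B3LYP-D3(BJ)/def2-SVP lowers the barrier, counted from the reactant at its lowest located minimum, by 2.4 kcal/mol. Beside that, in electronic energy in the gas phase, the change from B3LYP-D3(BJ)/def2-SVP to PBE0-D3(BJ)/def2-SVP//B3LYP-D3(BJ)/def2-SVP raises the barrier, counted from the reactant at its lowest located minimum, by 5.7 kcal/mol.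

The medium comes last, in four continuum treatments. First, going from the gas phase to a conductor-like polarizable continuum model of acetonitrile at B3LYP-D3(BJ)/def2-SVP, in electronic energy, moves the barrier, counted from the reactant at its lowest located minimum, by 0.3 kcal/mol, which counts as about the same. Second, going from the gas phase to the SMD (solvation model based on density) continuum model of acetonitrile at B3LYP-D3(BJ)/def2-SVP, in electronic energy, moves the barrier, counted from the reactant at its lowest located minimum, by 0.6 kcal/mol, which counts as about the same. Third, going from the gas phase to a conductor-like polarizable continuum model of toluene at B3LYP-D3(BJ)/def2-SVP, in electronic energy, moves the barrier, counted from the reactant at its lowest located minimum, by 0.2 kcal/mol, which counts as about the same. Fourth, going from the gas phase to the SMD (solvation model based on density) continuum model of toluene at B3LYP-D3(BJ)/def2-SVP, in electronic energy, moves the barrier, counted from the reactant at its lowest located minimum, by 0.4 kcal/mol, which counts as about the same.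

And where does the step lead? The path has an 11.1 kcal/mol reaction energy in electronic energy between the minima at the two ends of the path at B3LYP-D3(BJ)/def2-SVP in the gas phase. It also has a 17.1 kcal/mol reaction energy in electronic energy between the minima at the two ends of the path at ωB97M-V/def2-TZVP//B3LYP-D3(BJ)/def2-SVP in the gas phase.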